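The reactant `C[CH:3]([NH2:4])[CH2:2][C:5](=O)O` is a short chain. C3 carries a methyl group and the amino nitrogen N4. Next to C3 sits the methylene carbon C2, and C2 is joined to C5, the carbon of the carboxyl group, which bears a carbonyl oxygen and a hydroxyl group. The products are `C=CC` and `NC(=O)O`.

Which bonds must change to get from one side to the other? N4 ends up on the carboxyl carbon, so C5-N4 forms. The chain gives up its carboxyl group, so C2-C5 breaks. The nitrogen leaves its old carbon, so C3-N4 breaks. C3-C2 rises to a double bond. No hydrogen changes its place. The reacting atoms C2, C3, N4 and C5 make up a ring of four atoms at the transition state.

What would one expect from these structures alone? The forecaster reasoned that a ring this small would give poor orbital overlap, so the barrier should be high. It reasoned that the lone pair on N4 would reach for the carbonyl carbon C5 as the opening motion. The forecaster thought that C3-N4 would let go only once the growing alkene could support the cleavage, so C5-N4 should change before C3-N4. From this the forecaster pictured a path in two stages, with bond making expected to fill one stage and the two cleavages the other. The forecaster argued that a new bond far along beside cleavages only part way should place the transition state in the middle of the path.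

Two conventions are needed to follow the path. For the energies, barriers are counted from the minimum at the reactant end of the path; unless something else is named they are given in electronic energy, in the gas phase, at B3LYP-D3(BJ)/def2-SVP. For the bonds, the charges are IAO charges and the bond orders are of Wiberg's kind, in the IAO basis.

Where do the atoms of the four-membered array stand at the start of the stretch? 1% into the stretch of the path in which the bonds change, the electronic energy at B3LYP-D3(BJ)/def2-SVP in the gas phase stands at 15.2 kcal/mol above the minimum at the reactant end of the path; C5-N4 is 2.14 Å long (bond order 0.14), C2-C5 is 1.54 Å long (0.94), C3-N4 is 1.47 Å long (0.99).

How high is the top of the path? The saddle point stands as a 64.6 kcal/mol barrier in electronic energy above the minimum at the reactant end of the path at B3LYP-D3(BJ)/def2-SVP in the gas phase. A single-point energy on the same geometry gives a 67.6 kcal/mol barrier in electronic energy above the minimum at the reactant end of the path at ωB97M-V/def2-TZVP//B3LYP-D3(BJ)/def2-SVP in the gas phase. On the height, the blind forecast of 60.0 kcal/mol for the barrier in electronic energy above the minimum at the reactant end of the path at B3LYP-D3(BJ)/def2-SVP in the gas phase was 4.6 kcal/mol too low.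

Where on the path does this top lie? The transition state lies at 64% of the stretch of the path in which the bonds change. As to its position, the blind forecast that the transition state would be central holds: judged by how far the bond changes have come, the transition state is central.

Do the bonds change one after the other? For the new bond and the backbone bond the calculation has an answer: along the path C2-C5 lags behind C5-N4. Concerning the two bonds to nitrogen, the blind forecast that C5-N4 would change before C3-N4 along the path stays open: the calculation does not settle it. The forecast that the path would run in two stages does not hold: along the path the bonds change in one stage.

What remains to look at is the far end of the stretch, with the two fragments and the bond that now joins N4 to the carboxyl carbon. 99% into the stretch of the path in which the bonds change, the electronic energy at B3LYP-D3(BJ)/def2-SVP in the gas phase stands at 31.1 kcal/mol above the minimum at the reactant end of the path; C5-N4 is 1.40 Å long (bond order 1.07), C2-C5 is 2.42 Å long (0.03), C3-N4 is 2.39 Å long (0.03).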